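Look at the two molecules as drawn before you think about any energy. Take `C/[N+:4]([O-:6])=[CH:5]/C1CC1`: N4 carries a methyl group and O6, with a formal positive charge on N4 and a formal negative charge on O6. N4 is double-bonded to C5, and C5 carries one hydrogen and a cyclopropyl group. Now take `CCC[C:3]#[N:7]`: C3 carries a propyl group and is triple-bonded to N7. The drawn product is `CCC[C:3]1=[N:7][C@H:5](C2CC2)[N:4](C)[O:6]1`. The step drawn here, read from left to right, is a 1,3-dipolar cycloaddition of a nitrone to a cyano group.

Which bonds must change? C5-N7 forms and O6-C3 forms, closing a new ring of five atoms. C5-N4 drops to a single bond. N7-C3 is drawn triple on the left and double on the right.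

The calculation locates a saddle point for this step, where the reacting atoms form a ring of five atoms. That saddle point and the minima on both sides were optimised at B3LYP-D3(BJ)/def2-SVP. Every other level here is a single point on those geometries. So two questions are open. How high is the barrier, and how far does the number differ from level to level?

Unless something else is named, barriers are counted from the separated molecules and given in electronic energy, in the gas phase, at B3LYP-D3(BJ)/def2-SVP. The geometry's own level yields a barrier of 9.8 kcal/mol in electronic energy above the separated molecules at B3LYP-D3(BJ)/def2-SVP in the gas phase. For the whole step, the calculation arrives at a -25.2 kcal/mol reaction energy in electronic energy between the separate, relaxed molecules of the two sides at B3LYP-D3(BJ)/def2-SVP in the gas phase.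

Now the single points, one name after another. B3LYP/6-31G(d) comes next, and the saddle point lies at a barrier of 16.3 kcal/mol in electronic energy above the separated molecules at B3LYP/6-31G(d)//B3LYP-D3(BJ)/def2-SVP in the gas phase. Across the whole step you then read a -19.0 kcal/mol reaction energy in electronic energy between the separate, relaxed molecules of the two sides at B3LYP/6-31G(d)//B3LYP-D3(BJ)/def2-SVP in the gas phase. What is the shift? With B3LYP-D3(BJ)/def2-SVP as the reference, B3LYP/6-31G(d)//B3LYP-D3(BJ)/def2-SVP gives a barrier, counted from the separated molecules, that is 6.5 kcal/mol higher, in electronic energy in the gas phase.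

Take the next pair, ωB97X-D/def2-SVP and then ωB97X-D/6-311+G(d,p): one functional, two basis sets. The pair opens with a barrier of 11.4 kcal/mol in electronic energy above the separated molecules at ωB97X-D/def2-SVP//B3LYP-D3(BJ)/def2-SVP in the gas phase. Here the figure for the whole step is a -31.0 kcal/mol reaction energy in electronic energy between the separate, relaxed molecules of the two sides at ωB97X-D/def2-SVP//B3LYP-D3(BJ)/def2-SVP in the gas phase. And the shift? With B3LYP-D3(BJ)/def2-SVP as the reference, ωB97X-D/def2-SVP//B3LYP-D3(BJ)/def2-SVP gives a barrier, counted from the separated molecules, that is 1.6 kcal/mol higher, in electronic energy in the gas phase.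

The other member of the pair brings a barrier of 15.4 kcal/mol in electronic energy above the separated molecules at ωB97X-D/6-311+G(d,p)//B3LYP-D3(BJ)/def2-SVP in the gas phase. With it comes a -23.9 kcal/mol reaction energy in electronic energy between the separate, relaxed molecules of the two sides at ωB97X-D/6-311+G(d,p)//B3LYP-D3(BJ)/def2-SVP in the gas phase. How far is that from the reference? With B3LYP-D3(BJ)/def2-SVP as the reference, ωB97X-D/6-311+G(d,p)//B3LYP-D3(BJ)/def2-SVP gives a barrier, counted from the separated molecules, that is 5.6 kcal/mol higher, in electronic energy in the gas phase.

One name remains, M06-2X/6-311+G(d,p). Here the calculation delivers a barrier of 13.6 kcal/mol in electronic energy above the separated molecules at M06-2X/6-311+G(d,p)//B3LYP-D3(BJ)/def2-SVP in the gas phase. The two sides of the step stand apart by a -24.6 kcal/mol reaction energy in electronic energy between the separate, relaxed molecules of the two sides at M06-2X/6-311+G(d,p)//B3LYP-D3(BJ)/def2-SVP in the gas phase. And the last shift? With B3LYP-D3(BJ)/def2-SVP as the reference, M06-2X/6-311+G(d,p)//B3LYP-D3(BJ)/def2-SVP gives a barrier, counted from the separated molecules, that is 3.8 kcal/mol higher, in electronic energy in the gas phase.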